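`C[C:6](=[CH2:1])[CH:4]1C[CH:3]1[CH:2](C)C`

A: C6 carries a methyl group and the methylene end C1, and it is joined to C4. C2 carries two methyl groups and H2, and it is joined to C3. C3, C4 and a methylene carbon make up a three-membered ring. The step as drawn is `C[C:6](=[CH2:1])[CH:4]1C[CH:3]1[CH:2](C)C>>C[C:6]([CH3:1])=[CH:4]C[CH:3]=[C:2](C)C`.

B: Which bonds does that ask for?

A: C1-H2 forms, while C2-H2 and C3-C4 break. C2-C3 rises to a double bond, C6-C4 rises to a double bond, and C1-C6 drops to a single bond. At the transition state C1, C6, C4, C3, C2 and H2 form a ring of six atoms.

B: What would a forecaster say from the structures alone?

A: The forecaster reasoned that the three-membered ring would give up energy as C3-C4 lengthened. The forecaster thought the tertiary hydrogen on C2 would be easy to move and that both new trisubstituted double bonds would help. It concluded that this ring opening should be easy. It reasoned that the weak ring bond C3-C4 should stretch before H2 got far along. It expected a central transition state with bond breaking and bond making both advanced. The path was expected to run in one stage, since six atoms would be tied into one cyclic event with no intermediate.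

B: Now the calculation, and its terms?

A: Barriers are counted from the minimum at the reactant end of the path; unless something else is named they are given in electronic energy, in the gas phase, at B3LYP-D3(BJ)/def2-SVP. By bond order is meant the Wiberg bond order in the IAO basis, by charge the IAO charge.

B: Where do C1-H2, C2-H2 and C3-C4 stand on the climb?

A: 25% into the stretch of the path in which the bonds change, the electronic energy at B3LYP-D3(BJ)/def2-SVP in the gas phase stands at 23.1 kcal/mol above the minimum at the reactant end of the path; C1-H2 is 1.87 Å long (bond order 0.09), C2-H2 is 1.11 Å long (0.83), C3-C4 is 1.79 Å long (0.76).

B: Where does the transition state lie?

A: The transition state lies at 61% of the stretch of the path in which the bonds change. The blind forecast that the transition state would be central holds: the three forming and breaking bonds have made 47% of their change in bond order at the transition state, on average: by that measure (under 40% early, over 60% late) it is central; where it lies on the way, in per cent of the stretch, is another measure.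

B: Do the bonds change together or one after the other?

A: The blind forecast that C3-C4 would change before C2-H2 along the path has the numbers on the climb leaning its way: they put C3-C4 ahead, though not by enough on every measure for a firm call, and on the far side of the saddle the bond orders point slightly the other way. At the transition state, C2-H2 and C1-H2 are about equally far along.

B: And how many stages does the path have?

A: The blind forecast that the path would run in one stage holds: along the path the bonds change in one stage.

B: How high is the saddle?

A: The calculation finds a barrier in electronic energy above the minimum at the reactant end of the path at ωB97M-V/def2-TZVP//B3LYP-D3(BJ)/def2-SVP in the gas phase that comes to 41.2 kcal/mol. The path's own profile has a barrier in electronic energy above the minimum at the reactant end of the path at B3LYP-D3(BJ)/def2-SVP in the gas phase that comes to 34.7 kcal/mol. The blind forecast of 33.0 kcal/mol for the barrier in electronic energy above the minimum at the reactant end of the path at B3LYP-D3(BJ)/def2-SVP in the gas phase lies 1.7 kcal/mol under the calculated value and counts as a hit.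

B: And C1-H2, C2-H2 and C3-C4 on the far side of the saddle?

A: 97% into the stretch of the path in which the bonds change, the electronic energy at B3LYP-D3(BJ)/def2-SVP in the gas phase stands at 11.1 kcal/mol above the minimum at the reactant end of the path; C1-H2 is 1.11 Å long (bond order 0.90), C2-H2 is 1.99 Å long (0.04), C3-C4 is 2.20 Å long (0.08). The point at 97% of that stretch is not the path's end: its energy stands 18.7 kcal/mol above the minimum at the product end of the path. The step comes with a -7.6 kcal/mol reaction energy in electronic energy between the minima at the two ends of the path at B3LYP-D3(BJ)/def2-SVP in the gas phase.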